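`C[CH2:7][C:2](O)(O)[CH:4]=O`

Four atoms carry every change in this step: C7, H7, C4 and C2, which at the saddle point form a ring of four atoms. The reactant `C[CH2:7][C:2](O)(O)[CH:4]=O` has a central carbon, C2, that bears two hydroxyl groups, the aldehyde carbon C4 and the methylene carbon C7, and C7 in turn holds the hydrogen H7 and a methyl group. The products are `C[CH:7]=[C:2](O)O` and `O=[CH2:4]`. Reading one side against the other gives the list of bond changes. C2-C4 breaks, which sets the aldehyde carbon free of the chain. C7-H7 breaks, and C4-H7 forms, so the hydrogen passes from the methylene carbon to the departing aldehyde carbon and completes formaldehyde. C2-C7 rises to a double bond, and what remains of the chain is an alkene whose one end carries both hydroxyl groups. H7 and C4 are separated in the reactant by the two atoms C7 and C2, and the ring of reacting atoms closes through exactly these.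

The saddle point and the minima on both sides of it were optimised at B3LYP-D3(BJ)/def2-SVP in the gas phase; every other level enters as a single point on those structures. Two questions are then open. How high is the barrier of this fragmentation, and what is the reaction energy between the two ends of the path? And how far do these numbers depend on the level named with them?

The convention comes before any energy: unless something else is named, an energy here is an electronic energy at B3LYP-D3(BJ)/def2-SVP in the gas phase, and a barrier is counted from the minimum at the reactant end of the path. For the geometry's own level the calculation finds a barrier in electronic energy above the minimum at the reactant end of the path at B3LYP-D3(BJ)/def2-SVP in the gas phase that comes to 66.4 kcal/mol. The products' end of the path is described by a reaction energy of 22.1 kcal/mol in electronic energy between the minima at the two ends of the path at B3LYP-D3(BJ)/def2-SVP in the gas phase.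

The nearest level by name is the same one with the dispersion correction left out. Here the saddle point stands at a barrier in electronic energy above the minimum at the reactant end of the path at B3LYP/def2-SVP//B3LYP-D3(BJ)/def2-SVP in the gas phase that comes to 66.7 kcal/mol, beside a reaction energy of 22.4 kcal/mol in electronic energy between the minima at the two ends of the path at B3LYP/def2-SVP//B3LYP-D3(BJ)/def2-SVP in the gas phase. As for the correction itself, at B3LYP-D3(BJ)/def2-SVP, in electronic energy, the D3(BJ) dispersion term moves the barrier, counted from the minimum at the reactant end of the path, by 0.3 kcal/mol, which counts as about the same.

Next come the two levels with the triple-zeta basis set. The single points of the one yield a barrier in electronic energy above the minimum at the reactant end of the path at M06-2X/def2-TZVP//B3LYP-D3(BJ)/def2-SVP in the gas phase that comes to 69.1 kcal/mol, and with it a reaction energy of 24.9 kcal/mol in electronic energy between the minima at the two ends of the path at M06-2X/def2-TZVP//B3LYP-D3(BJ)/def2-SVP in the gas phase. Set against the geometry's own level, going from B3LYP-D3(BJ)/def2-SVP to M06-2X/def2-TZVP//B3LYP-D3(BJ)/def2-SVP, in electronic energy in the gas phase, raises the barrier, counted from the minimum at the reactant end of the path, by 2.8 kcal/mol.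

The remaining level assigns to the step a barrier in electronic energy above the minimum at the reactant end of the path at ωB97M-V/def2-TZVP//B3LYP-D3(BJ)/def2-SVP in the gas phase that comes to 69.3 kcal/mol. Its value for the two ends of the path is a reaction energy of 26.4 kcal/mol in electronic energy between the minima at the two ends of the path at ωB97M-V/def2-TZVP//B3LYP-D3(BJ)/def2-SVP in the gas phase. For the barrier, going from B3LYP-D3(BJ)/def2-SVP to ωB97M-V/def2-TZVP//B3LYP-D3(BJ)/def2-SVP, in electronic energy in the gas phase, raises the barrier, counted from the minimum at the reactant end of the path, by 3.0 kcal/mol.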